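Two bonds have to break in `CC(C)(C)[C:9]1=[CH:1][CH:7]=[CH:10][CH2:2][S:4](=O)(=O)[CH2:8]1>>CC(C)(C)[C:9](/[CH:1]=[CH:7]\[CH:10]=[CH2:2])=[CH2:8].O=[S:4]=O`, C2-S4 and C8-S4, and the bonds to be made are the new carbon-carbon double bonds of the chain. The step drawn here, read from left to right, is a cheletropic loss of sulfur dioxide from a 2,7-dihydrothiepine 1,1-dioxide to a hexa-1,3,5-triene whose middle double bond is cis along the chain. The reactant `CC(C)(C)[C:9]1=[CH:1][CH:7]=[CH:10][CH2:2][S:4](=O)(=O)[CH2:8]1` is a seven-membered ring of six carbons and one sulfur. S4 is a sulfone centre: it bears two oxo oxygens and two ring bonds, one to the methylene carbon C2 and one to the methylene carbon C8. Between these two methylene carbons runs a chain of four alkene carbons, drawn as a conjugated diene, with one double bond between C9 and C1 and another between C7 and C10. A tert-butyl group sits on C9, the ring neighbour of C8, while C1, C7 and C10 each carry one hydrogen. With both carbon-sulfur bonds gone, the ring is open and S4 leaves with its two oxygens as `O=S=O`. In the hydrocarbon `[CH2:2]=[CH:10]/[CH:7]=[CH:1]\[C:9](=[CH2:8])C(C)(C)C`, C2-C10 rises to a double bond, C7-C1 rises to a double bond and C9-C8 rises to a double bond; C10-C7 drops to a single bond and C1-C9 drops to a single bond. C2 and C8 are now terminal methylene ends. Counted from the reactant at its lowest located minimum: electronic energies, gas phase, geometries from B3LYP-D3(BJ)/def2-SVP throughout. At B3LYP-D3(BJ)/def2-SVP this step's barrier is 20.2 kcal/mol, at ωB97M-V/def2-TZVP 37.3 kcal/mol: a move by +17.1 kcal/mol. The moves of 137 steps computed alike in its class have the median +16.9 kcal/mol; eight of ten moves range from +16.2 kcal/mol to +17.3 kcal/mol: this step lies inside that span. An estimate for a next step of the class computed alike: its barrier at B3LYP-D3(BJ)/def2-SVP and the class's median on top, 0.7 kcal/mol either way, for the barrier at ωB97M-V/def2-TZVP; eight of ten or more of the counted steps bear that out. Before anything is added, this step's two barriers stand 17.1 kcal/mol apart; with the median added the sum reads 37.1 kcal/mol and misses by 0.2 kcal/mol: within the allowance. This step is itself among the 137 steps counted.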